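Note to self, groups at the reacting atoms first, as drawn in `[CH:7]#[N+:4][S-:6].C[C:5](C)=[CH:2]C=O>>C[C:5]1(C)[S:6][N:4]=[CH:7][C@H:2]1C=O`: C5 carries two methyl groups, C2 carries one hydrogen and an aldehyde group, C7 carries one hydrogen, and S6 is bonded to N4 alone. The step drawn here, read from left to right, is a 1,3-dipolar cycloaddition of a nitrile sulfide to an alkene. On the left, the nitrile sulfide `[CH:7]#[N+:4][S-:6]` is a three-atom chain: C7 triple-bonded to N4, a formal plus charge on N4, a formal minus charge on S6. The alkene `C[C:5](C)=[CH:2]C=O` is an unsaturated aldehyde whose double bond is C2-C5. On the right, the product `C[C:5]1(C)[S:6][N:4]=[CH:7][C@H:2]1C=O` is a five-membered ring of C5, S6, N4, C7 and C2, with no formal charges. Two bonds are new: C7-C2 forms, and S6-C5 closes the ring. C2-C5 drops to a single bond, and C7-N4 is drawn double in the product. No bond breaks outright. C2 is a stereocentre in the product, drawn with one configuration. All energies are electronic energies in the gas phase; one set of geometries, optimised at B3LYP-D3(BJ)/def2-SVP, serves both levels; reaction energies are differences between the separate, relaxed molecules of the two sides. For this step the calculation gives a reaction energy of -30.1 kcal/mol at B3LYP/def2-SVP and of -38.6 kcal/mol at B3LYP-D3(BJ)/def2-SVP, a shift of -8.5 kcal/mol. Within the class, over 792 counted steps, the same change of level shifts the reaction energy by -10.1 kcal/mol in the median, by -11.9 kcal/mol to -8.1 kcal/mol in eight of ten; this step, one of those counted, lies inside that span. On a further step of the class, its reaction energy at B3LYP/def2-SVP less 10.1 kcal/mol stands for the one at B3LYP-D3(BJ)/def2-SVP, allowing 2.0 kcal/mol (how far the span above reaches from its median); the margin is on the shift between the two levels alone, not on how accurate either level is. This step by the rule: -30.1 kcal/mol less 10.1 kcal/mol comes to -40.2 kcal/mol, where B3LYP-D3(BJ)/def2-SVP gives -38.6 kcal/mol; 1.6 kcal/mol apart, inside the margin. This step's reaction energy is better taken from ωB97M-V/def2-TZVP, which on the same geometries gives -47.6 kcal/mol.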